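`C[C:3](C)=[S+:4][O-:7].FC(F)(F)[C:1]#[CH:6]`

How much does the barrier of this one step depend on the level of theory you choose?

Start with the ring in which the bonds change: at the saddle point the reacting atoms C3, S4, O7, C1 and C6 form a ring of five atoms. The step is `C[C:3](C)=[S+:4][O-:7].FC(F)(F)[C:1]#[CH:6]>>C[C:3]1(C)[S:4][O:7][C:1](C(F)(F)F)=[CH:6]1`. In `C[C:3](C)=[S+:4][O-:7]`, C3 carries two methyl groups and a double bond to S4. S4 has a formal positive charge and is bonded to O7, which has a formal negative charge. The partner `[CH:6]#[C:1]C(F)(F)F` brings the other two ring atoms: C1, which bears the trifluoromethyl group, and C6, which bears the hydrogen, joined by a triple bond.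

Now read off what has to happen on the way to `C[C:3]1(C)[CH:6]=[C:1](C(F)(F)F)[O:7][S:4]1`. Two bonds form, C3-C6 and O7-C1. C3-S4 drops to a single bond. C6-C1, triple in `C#CC(F)(F)F`, is a double bond in `CC1(C)C=C(C(F)(F)F)OS1`.

The saddle point and the minima on both sides were optimised at B3LYP-D3(BJ)/def2-SVP. Those structures stay as they are from here on, and each other level is a single point on them. That leaves two questions for you. How high is the barrier at the level of the geometry, and how much energy does the whole step release? And what does each other level give for the same structures, and by how much does its barrier differ from the first one?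

For what comes next, the level is B3LYP-D3(BJ)/def2-SVP in the gas phase and the energies are given in electronic energy, unless something else is named; a barrier is counted from the separated molecules. For the saddle point, the calculation finds a barrier in electronic energy above the separated molecules at B3LYP-D3(BJ)/def2-SVP in the gas phase that comes to 12.1 kcal/mol. The way from the two reactants to the product carries a reaction energy in electronic energy between the separate, relaxed molecules of the two sides at B3LYP-D3(BJ)/def2-SVP in the gas phase that comes to -63.4 kcal/mol. Every shift below is measured from this barrier.

Now replace the functional and leave the basis set alone, which brings us to ωB97X-D/def2-SVP. What does the saddle point come to here? This single point gives a barrier in electronic energy above the separated molecules at ωB97X-D/def2-SVP//B3LYP-D3(BJ)/def2-SVP in the gas phase that comes to 16.7 kcal/mol. The whole step then stands at a reaction energy in electronic energy between the separate, relaxed molecules of the two sides at ωB97X-D/def2-SVP//B3LYP-D3(BJ)/def2-SVP in the gas phase that comes to -67.9 kcal/mol. Set against B3LYP-D3(BJ)/def2-SVP, ωB97X-D/def2-SVP//B3LYP-D3(BJ)/def2-SVP raises the barrier, counted from the separated molecules, by 4.6 kcal/mol, both in electronic energy in the gas phase.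

Keep that functional and take another basis set. The same saddle point now shows a barrier in electronic energy above the separated molecules at ωB97X-D/def2-TZVP//B3LYP-D3(BJ)/def2-SVP in the gas phase that comes to 24.9 kcal/mol. For the step as a whole there is a reaction energy in electronic energy between the separate, relaxed molecules of the two sides at ωB97X-D/def2-TZVP//B3LYP-D3(BJ)/def2-SVP in the gas phase that comes to -49.9 kcal/mol. Set against B3LYP-D3(BJ)/def2-SVP, ωB97X-D/def2-TZVP//B3LYP-D3(BJ)/def2-SVP raises the barrier, counted from the separated molecules, by 12.7 kcal/mol, both in electronic energy in the gas phase.

One level remains, again that functional with a basis set of its own. On the same structures the saddle point shows a barrier in electronic energy above the separated molecules at ωB97X-D/6-311+G(d,p)//B3LYP-D3(BJ)/def2-SVP in the gas phase that comes to 19.3 kcal/mol. The step as a whole comes with a reaction energy in electronic energy between the separate, relaxed molecules of the two sides at ωB97X-D/6-311+G(d,p)//B3LYP-D3(BJ)/def2-SVP in the gas phase that comes to -59.7 kcal/mol. Set against B3LYP-D3(BJ)/def2-SVP, ωB97X-D/6-311+G(d,p)//B3LYP-D3(BJ)/def2-SVP raises the barrier, counted from the separated molecules, by 7.2 kcal/mol, both in electronic energy in the gas phase.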